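`CC(C)/[CH:8]=[S+:3]/[O-:5].C[C:2](C(F)F)=[CH2:1]`

The isopropyl group sits on C8, which also carries one hydrogen and is doubly bonded to S3; S3 bears a formal positive charge and holds O5, which bears a formal negative charge. In the other partner, the alkene, C1 is a methylene end with two hydrogens, while C2 carries a methyl group, a difluoromethyl group and no hydrogen. The reaction as drawn is `CC(C)/[CH:8]=[S+:3]/[O-:5].C[C:2](C(F)F)=[CH2:1]>>CC(C)[C@@H:8]1[S:3][O:5][C@@:2](C)(C(F)F)[CH2:1]1`.

The product, `CC(C)[C@H:8]1[CH2:1][C@:2](C)(C(F)F)[O:5][S:3]1`, is a saturated five-membered ring, and a walk round it passes through C8, S3, O5, C2 and C1 and returns to C8. Two new bonds appear. C8-C1 joins the carbon bearing the isopropyl group to the methylene end, and O5-C2 joins the oxygen to the carbon bearing the methyl and difluoromethyl groups. C8-S3 drops to a single bond and C1-C2 drops to a single bond, while S3-O5 is drawn single on each side of the arrow. In the product, S3 and O5 carry no formal charge, and each has two single bonds. C8 and C2 each hold four different groups there, and the drawn structure specifies the configuration at both. At the saddle point of this step the reacting atoms form a ring of five atoms, and the transition state is endo. Endo and exo go by the alkene's methyl group here, and not by its difluoromethyl group. How high is the saddle point that separates the complex of the two partners from the product ring?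

No structure was relaxed in a solvent: each number there rests on single points at the gas-phase geometries and is set against the gas phase; energies are electronic, at B3LYP-D3(BJ)/def2-SVP, the barrier counted from the complex of the two partners; 0.5 kcal/mol or less counts as about the same. The calculation finds a barrier of 14.2 kcal/mol in the gas phase for this step. The conductor-like model lowers the barrier by 0.1 kcal/mol in acetonitrile and leaves it unchanged to the tenth of a kcal/mol in toluene: both count as about the same as in the gas phase. SMD lowers the barrier by 0.7 kcal/mol in acetonitrile and lowers it by 0.3 kcal/mol in toluene: the second counts as about the same as in the gas phase. For acetonitrile SMD leaves the barrier 0.6 kcal/mol below the conductor-like model's, the larger of the two gaps between the models. By charge is meant the IAO charge.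

The labelled atoms are C8, S3 and O5 of the isopropyl-bearing partner and C1 and C2 of the alkene; at them C8-C1 and O5-C2 form, and C8-S3 and C1-C2 each drop to a single bond. The labelled atoms bear 0.33 e less charge, whatever its sign, at the transition state than at the reactant end of the path. Of every 100 steps computed alike whose labelled atoms bear over 0.10 e less charge, signs aside, at the transition state, acetonitrile in the conductor-like model lowers the barrier in 31, leaves it about the same in 35 and raises it in 34: this step is one of the 35 with about the same barrier; in SMD acetonitrile lowers this step's barrier.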